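Which bonds have to be made and broken in `Fc1ccccc1[C:3](c1ccccc1F)=[O+:1][O-:2].[OH2:8]>>Fc1ccccc1[C:3](c1ccccc1F)([O:1][OH:2])[OH:8]`?

The bonds to make are C3-O8 and O2-H8, and the bond to break is O8-H8.

The step drawn here, read from left to right, is an addition of the O-H bond of a single water or alcohol molecule across a carbonyl oxide, computed in the gas phase.

Two molecules stand on the left side of the arrow. The carbonyl oxide is `Fc1ccccc1[C:3](c1ccccc1F)=[O+:1][O-:2]`: a double bond joins C3 to O1, O1 carries a formal positive charge, and the end atom O2 carries a formal negative charge. The water molecule is `[OH2:8]`, with O8 as its oxygen and H8 as the one hydrogen that changes partner. One molecule stands on the right side, `Fc1ccccc1[C:3](c1ccccc1F)([O:1][OH:2])[OH:8]`.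

Now read the change atom by atom. The new bond C3-O8 puts a hydroxyl group on C3, with O8 as its oxygen. H8 is lost from O8 and ends up bonded to O2 through the new bond O2-H8, so O1 and O2 now form a hydroperoxy group on C3. C3-O1 drops to a single bond. The product is drawn with no formal charges, so the positive charge on O1 and the negative charge on O2 are both gone. C3 has three bonded neighbours in the carbonyl oxide and four in the product. Beyond the reacting oxygens, C3 bears two aromatic six-membered rings, and each ring has a fluorine on the carbon next to the one bonded to C3.

Throughout this class two molecules become one; energies, geometries and harmonic frequencies alike come from B3LYP-D3(BJ)/def2-SVP, gas phase; for both reaction energies the reactant side's energy is taken off the product side's: a difference between the separate, relaxed molecules of the two sides.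

The electronic reaction energy of this step, -41.6 kcal/mol, becomes -37.5 kcal/mol with zero-point energy: the correction amounts to +4.1 kcal/mol.

Every vibration keeps some energy even at absolute zero, its zero-point energy; two molecules end as one, so free motion has turned into further vibrations, and the product side holds more zero-point energy.

Over 22,029 computed steps of every class in which two molecules become one (up to 28 non-hydrogen atoms), the corrections centre on a median of +4.5 kcal/mol, with four in five between +3.4 kcal/mol and +5.6 kcal/mol; so a step of no known class is estimated by its electronic reaction energy plus 4.5 kcal/mol, with 1.1 kcal/mol as the margin. That margin comes from the classes counted, most of them cycloadditions, and holds less often outside them.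

Within the class, over 95 counted steps, the correction has its median at +3.7 kcal/mol; +2.9 kcal/mol to +4.9 kcal/mol holds four of five; the step told here stands inside that range.

To estimate the reaction energy with zero-point energy of a further step of this class, add 3.7 kcal/mol to its electronic reaction energy and allow 1.2 kcal/mol, as far as that range reaches from the median; both margins are on the correction between the two kinds of energy, neither on the level's own error.

Here the rule by the count of molecules yields -37.1 kcal/mol and the calculation -37.5 kcal/mol: a gap of 0.4 kcal/mol, inside that rule's margin of 1.1 kcal/mol.

By the class's median, -41.6 kcal/mol plus 3.7 kcal/mol, the estimate for this step is -37.9 kcal/mol: a gap of 0.4 kcal/mol to the computed -37.5 kcal/mol, inside the class's margin of 1.2 kcal/mol; here the two rules come equally near.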